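Notes on two reactions: the phenyl member, `c1ccc([C:6]#[N+:7][CH2-:1])cc1.NC(=O)[CH:3]=[CH2:9]>>NC(=O)[C@@H:3]1[CH2:1][N:7]=[C:6](c2ccccc2)[CH2:9]1`, and the hydrogen member, `[CH:6]#[N+:7][CH2-:1].NC(=O)[CH:3]=[CH2:9]>>NC(=O)[C@H:3]1[CH2:1][N:7]=[CH:6][CH2:9]1`.

Taken from left to right as drawn, the one reaction is a 1,3-dipolar cycloaddition of a nitrile ylide to an alkene and so is the other.

Same in both members: the alkene on the left, with an amide group on C3 and the methylene carbon C9 at its end, and the ylide chain C1, N7, C6, where C1 is a methylene carbon with a negative formal charge and N7 has a positive one. Left-hand side of each reaction: these two separate molecules. Right-hand side of each: one molecule with a five-membered ring. The ring atoms are C3, C1, N7, C6 and C9. For both members, C6-C9 forms and C1-C3 forms, and C9-C3 drops to a single bond. The carbon-nitrogen triple bond of the ylide is a carbon-nitrogen double bond in the ring, and the two formal charges are gone. No link between two atoms is lost outright.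

The one change from member to member is the group on C6: a phenyl group in the phenyl member, a hydrogen atom in the hydrogen member. It sits on C6 on both sides, directly on an atom whose bonds change. N7 stands between C6 and C1, so the group is attached two atoms away from C1.

Neither the level nor the medium changes: each number is a reaction energy at B3LYP-D3(BJ)/def2-SVP in the gas phase; the four numbers rest on the structures optimised at B3LYP-D3(BJ)/def2-SVP, on which the harmonic frequencies are computed at the same level; right-hand side less left-hand side, taken between the separate, relaxed molecules of the two sides: that is either member's reaction energy; a difference of 1.0 kcal/mol or less is too close to call; above that, the lower reaction energy is the more negative or less positive one; free energy is meant at 298.15 K, with each molecule as an ideal gas at 1 atm; a product that is one molecule has less free motion than the two reactants had, and only the free energy counts that loss of entropy.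

Taken in electronic energy, the reaction energy is -72.5 kcal/mol in the phenyl member's case and -70.6 kcal/mol in the hydrogen member's; the two differ by 1.9 kcal/mol, with the phenyl member the lower.

In free energy, -53.5 kcal/mol is computed as the reaction energy of the phenyl member, -52.2 kcal/mol as that of the hydrogen member; the phenyl member's reaction energy is the lower of the two, by 1.3 kcal/mol.

The hydrogen member's reaction energy less the phenyl member's equals the energy of an exchange on paper, in which the hydrogen member's reaction runs forwards and the phenyl member's backwards.

From electronic energy to free energy, +19.0 kcal/mol is the shift of the phenyl member's reaction energy and +18.4 kcal/mol that of the hydrogen member's; the difference was +1.9 kcal/mol and becomes +1.3 kcal/mol: a change of 0.6 kcal/mol.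

Within the class (149 counted pairs from 176 reactions), a pair's difference changes by a median of 0.6 kcal/mol, against 19.3 kcal/mol for a reaction energy alone, both as sizes; in eight pairs out of ten the change is 1.0 kcal/mol or less; for the 115 pairs that can be ranked in electronic energy, the ranking in free energy is the same in 103, reversed in none and too close to call in 12; this pair was itself counted.

Looking ahead to the next pair of this class, estimate the difference in free energy by the one in electronic energy; eight times out of ten the two lie within 1.0 kcal/mol; the ranking is kept in 103 of 115 ranked pairs; for a single reaction energy the median shift is 19.3 kcal/mol, two times the difference's 0.6 kcal/mol or more; agreement between the two settings is counted; the accuracy of the harmonic treatment is a separate matter.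

For this pair the rule is off by 0.6 kcal/mol, a miss within the 1.0 kcal/mol that covers eight pairs in ten; in electronic energy as in free energy, the lower reaction energy belongs to the phenyl member.

How often such an estimate holds was counted on some computed cases of the class; for further cases it may hold less often.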